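`C/[N+:9]([CH2-:3])=[CH:4]\C#N.C[Si](C)(C)[C:2]#[CH:1]`

As drawn, the two reactions share the ylide `[CH2-:3]/[N+:9](C)=[CH:4]/C#N`. Its carbon C4 carries a cyano group and its carbon C3 is a bare methylene, and the two stand on either side of N9, which bears a methyl group. The partner is a terminal alkyne with a hydrogen on C1 and one group on C2: trimethylsilyl in `[CH:1]#[C:2][Si](C)(C)C`, trifluoromethyl in `[CH:1]#[C:2]C(F)(F)F`. That group is the one change. Two bonds form, C4-C1 and C3-C2, so the varied group stands directly on an atom that gains a bond. The products `C[N:9]1[CH2:3][C:2]([Si](C)(C)C)=[CH:1][C@H:4]1C#N` and `C[N:9]1[CH2:3][C:2](C(F)(F)F)=[CH:1][C@H:4]1C#N` are five-membered rings. C1-C2, a triple bond in the alkyne, is drawn as a double bond in each ring, and N9-C4, a double bond in the ylide, as a single bond.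

From these structures the forecaster reasoned that a trifluoromethyl group would pull the empty orbital of the alkyne down in energy. That shift should strengthen the interaction between the filled orbital of the ylide and the empty orbital of the alkyne. A trimethylsilyl group was thought to leave the alkyne close to unactivated. Its three methyl groups should also stand in the way of the approaching ylide at C2. The forecaster expected the trifluoromethyl member to have the lower barrier, and it expected the electronic effect to supply the main part of the gap.

Barriers are counted from the separated molecules; unless something else is named they are given in electronic energy, in the gas phase, at ωB97M-V/def2-TZVP//B3LYP-D3(BJ)/def2-SVP. On the ordering of the two members, the blind forecast that the trifluoromethyl member would have the lower barrier holds: the barrier in electronic energy above the separated molecules at ωB97M-V/def2-TZVP//B3LYP-D3(BJ)/def2-SVP in the gas phase for the trifluoromethyl member, -3.3 kcal/mol, is lower than that for the trimethylsilyl member, 0.3 kcal/mol. The blind forecast of 5.0 kcal/mol for the gap by which the trifluoromethyl member would lie below the other, both barriers taken in electronic energy above the separated molecules at ωB97M-V/def2-TZVP//B3LYP-D3(BJ)/def2-SVP in the gas phase, came out 1.4 kcal/mol too large, which counts as a hit. Stated from one member to the other, the barrier in electronic energy above the separated molecules at ωB97M-V/def2-TZVP//B3LYP-D3(BJ)/def2-SVP in the gas phase of the trimethylsilyl member lies 3.6 kcal/mol above that of the trifluoromethyl member.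

Turn now to the transition states themselves. The bond orders are of Wiberg's kind, in the IAO basis and the charges are IAO charges, at B3LYP-D3(BJ)/def2-SVP. The transition state is early in both members. The group stands on C2. The new bond at that carbon is C3-C2, and the other new bond is C4-C1. C4-C1 and C3-C2 are about equally far along at the transition state of the trifluoromethyl member. Across the pair of members, the mean share of their change in bond order that the two forming bonds have made at the transition state of the trifluoromethyl member, 18%, is smaller than that at the transition state of the trimethylsilyl member, 25%. Three quantities need one sentence: the two members are about the same in the charge on C4, the charge on C3 and the synchronicity, all at the transition state.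

The next place to look is the pair of alkyne carbons. At C2, the carbon that bears the group, the charge on C2 at the transition state of the trimethylsilyl member, -0.37 e, is more negative than that at the transition state of the trifluoromethyl member, -0.14 e. At C1, the carbon that bears the hydrogen, the charge on C1 at the transition state of the trimethylsilyl member, -0.20 e, is more negative than that at the transition state of the trifluoromethyl member, -0.17 e.

The ring products come next. For these, the reaction energy in electronic energy between the separate, relaxed molecules of the two sides at ωB97M-V/def2-TZVP//B3LYP-D3(BJ)/def2-SVP in the gas phase for the trimethylsilyl member, -70.4 kcal/mol, is higher than that for the trifluoromethyl member, -83.9 kcal/mol.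

A last question is how the two barriers stand at the level used for the geometries. The barrier in electronic energy above the separated molecules at B3LYP-D3(BJ)/def2-SVP in the gas phase for the trifluoromethyl member, -5.8 kcal/mol, is lower than that for the trimethylsilyl member, -2.4 kcal/mol.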